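`C[Si](C)(C)[C:7]#[N+:1][O-:4].CO[C:8]#[CH:5]`

A trimethylsilyl group sits on C7 of `C[Si](C)(C)[C:7]#[N+:1][O-:4]`: silicon, with its three methyl groups, is the only neighbour of C7 apart from N1. C7 is triple-bonded to N1, which carries the formal positive charge, and N1 is bonded to O4, which carries the formal negative charge. In `CO[C:8]#[CH:5]` the oxygen of a methoxy group is bonded to C8, C8 is triple-bonded to C5, and C5 bears one hydrogen. The two ends of this triple bond therefore differ, one carrying oxygen and the other hydrogen. C7 and O4 are likewise different ends of their chain of three atoms. The reaction as drawn is `C[Si](C)(C)[C:7]#[N+:1][O-:4].CO[C:8]#[CH:5]>>CO[c:8]1[o:4][n:1][c:7]([Si](C)(C)C)[cH:5]1`. The step drawn here, read from left to right, is a 1,3-dipolar cycloaddition of a nitrile oxide to an alkyne.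

The drawing joins C7 to C5 and O4 to C8, and these are the two new bonds. The drawn product contains a ring of five atoms, running O4, N1, C7, C5, C8. The methoxy group stands on the ring carbon next to O4, and the trimethylsilyl group stands on the ring carbon next to N1. C5 keeps its hydrogen and lies between the two substituted carbons. The drawing leaves open the height of the barrier, the place of the transition state and the order in which C7-C5 and O4-C8 change.

Read every energy as electronic energy at B3LYP-D3(BJ)/def2-SVP in the gas phase unless the sentence names something else, and every barrier as measured from the complex of the two partners. By bond order is meant the Wiberg bond order in the IAO basis, by charge the IAO charge.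

Where does the transition state lie? The transition state comes at 21% of the stretch of the path in which the bonds change. The bonds to look at are C7-C5 and O4-C8: 21% of the way along the stretch of the path in which the bonds change the electronic energy at B3LYP-D3(BJ)/def2-SVP in the gas phase lies 20.9 kcal/mol above the complex of the two partners; C7-C5 measures 2.15 Å (bond order 0.31), O4-C8 measures 2.49 Å (0.16).

How high is the barrier? The calculation gives a barrier above the complex of the two partners, in electronic energy at B3LYP-D3(BJ)/def2-SVP in the gas phase that comes to 20.9 kcal/mol. Beside it stands a barrier above the complex of the two partners, in electronic energy at ωB97M-V/def2-TZVP//B3LYP-D3(BJ)/def2-SVP in the gas phase that comes to 24.3 kcal/mol.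

Is the transition state early or late? Early or late is judged here by the bond orders: on average the two forming bonds have come 19% of their way at the transition state (early under 40%, late over 60%), which makes it early; the place on the way, in per cent of the stretch, is a second measure.

Do the two new bonds change together or one after the other? Along the path O4-C8 lags behind C7-C5. In figures, C7-C5 is half changed at 37% of the stretch of the path in which the bonds change, and O4-C8 is half changed at 62% of that stretch. The path runs in one stage.

The bonds to look at here are C7-C5 and O4-C8: 98% of the way along the stretch of the path in which the bonds change the electronic energy at B3LYP-D3(BJ)/def2-SVP in the gas phase lies 60.7 kcal/mol below the complex of the two partners; C7-C5 measures 1.46 Å (bond order 1.21), O4-C8 measures 1.44 Å (1.03). The point at 98% of that stretch is not the path's end: its energy stands 8.1 kcal/mol above the minimum at the product end of the path. The path as a whole carries a -68.8 kcal/mol reaction energy between the minima at the two ends of the path, in electronic energy at B3LYP-D3(BJ)/def2-SVP in the gas phase.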